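Question: which bonds change in `N#Cc1cccc([N:7]=[N+:8]=[N-:1])c1.C1C[CH:2]=[CH:5]O1>>N#Cc1cccc([N:7]2[N:8]=[N:1][C@@H:2]3CCO[C@H:5]23)c1`, how far have they come at the transition state, and how high is the barrier?

Answer: the bonds change in a ring of five atoms, N7, N8, N1, C2 and C5. The step drawn here, read from left to right, is a 1,3-dipolar cycloaddition of an azide to an alkene. Partner A is `N#Cc1cccc([N:7]=[N+:8]=[N-:1])c1`, which bears N1, N7 and N8, and partner B is `[CH:2]1=[CH:5]OCC1`, which bears C2 and C5. Two bonds form, N7-C5 and N1-C2. N7 carries the benzene ring with its cyano group, and N8 and N1 complete the azide chain. C5 carries the ring oxygen of partner B, and C2 carries a ring methylene group. In the same step, C5-C2 drops to a single bond, and N7-N8 drops to a single bond.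

The bond orders are of Wiberg's kind, in the IAO basis and the charges are IAO charges, at B3LYP-D3(BJ)/def2-SVP. Which of the two new bonds has come further at the transition state, and where does that point lie between reactants and product? The optimised structure has 2.37 Å for N7-C5 and 2.07 Å for N1-C2 at the transition state. The forming bonds carry a bond order of 0.20 for N7-C5 and a bond order of 0.39 for N1-C2. The two forming bonds have made 30% of their change in bond order on average. Along the path N7-C5 lags behind N1-C2, and along the path the bonds change in one stage. The transition state is early.

How high is the climb to that point? For the energies, unless the sentence names something else, read every energy as electronic energy at ωB97M-V/def2-TZVP on geometries from B3LYP-D3(BJ)/def2-SVP in the gas phase and every barrier as measured from the separated molecules. The calculation gives a barrier that comes to 15.2 kcal/mol above the separated molecules, in electronic energy at ωB97M-V/def2-TZVP//B3LYP-D3(BJ)/def2-SVP in the gas phase.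

Which partner gives electrons on the way there? In the computed structure, partner B has given up 0.23 e of charge at the transition state. For the frontier orbitals, the gap from the HOMO of partner B to the LUMO of partner A at B3LYP-D3(BJ)/def2-SVP, 3.9 eV, is smaller than the gap from the HOMO of partner A to the LUMO of partner B at B3LYP-D3(BJ)/def2-SVP, 7.7 eV.

What does it cost to bend each partner into shape, and how strong is their interaction? The 22.2 kcal/mol of electronic energy to distort partner A, the 5.4 kcal/mol of electronic energy to distort partner B and the electronic interaction energy of -19.5 kcal/mol between them add up to the barrier of 8.1 kcal/mol in electronic energy above the separated molecules at B3LYP-D3(BJ)/def2-SVP in the gas phase.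

Where does the step end? It ends with a -38.2 kcal/mol reaction energy between the separate, relaxed molecules of the two sides, in electronic energy at ωB97M-V/def2-TZVP//B3LYP-D3(BJ)/def2-SVP in the gas phase.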